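`C[Si](C)(C)C[C:9](/[CH:6]=[CH:3]\[CH:4]=[CH2:7])=[CH2:8]`

Starting from what's drawn: a trimethylsilylmethyl group sits on C9, and it is the one substituent on the reacting carbons: `C[Si](C)(C)C[C:9](/[CH:6]=[CH:3]\[CH:4]=[CH2:7])=[CH2:8]>>C[Si](C)(C)C[C:9]1=[CH:6][CH:3]=[CH:4][CH2:7][CH2:8]1`. As drawn, from left to right, this step is a 6 pi electrocyclic ring closure.

The reactant is an open-chain triene, with the six chain carbons in the order C8, C9, C6, C3, C4, C7. Its three double bonds are C8-C9, C6-C3 and C4-C7, and the two single bonds between them are C9-C6 and C3-C4. The middle double bond, C3-C6, is drawn cis: C9 on C6 and C4 on C3 stand on the same side of it. C8 and C7 are both methylene ends, each with two hydrogens. C6, C3 and C4 carry one hydrogen each. C9 carries no hydrogen; its third neighbour is the methylene carbon of the substituent, and that carbon is bonded to a silicon atom with three methyl groups on it. None of the bonds of this group appears among those that change.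

Now the changes. C7 and C8 are joined, and C7-C8 is the one new bond. No bond breaks as drawn. C4-C7, C3-C6 and C8-C9 each drop to a single bond, while C3-C4 and C6-C9 each rise to a double bond. Every hydrogen stays on its carbon.

The product is a six-membered carbon ring, a cyclohexadiene, closed by C7-C8, with C7 and C8 now ring methylenes and C9 a ring alkene carbon bearing the trimethylsilylmethyl group.

The geometries come from B3LYP-D3(BJ)/def2-SVP; the barriers, electronic energies in the gas phase, count from the reactant at its lowest located minimum. From M06-2X/def2-TZVP to ωB97M-V/def2-TZVP this step's barrier goes from 27.0 kcal/mol to 27.0 kcal/mol: by 0.0 kcal/mol. The 171 steps of its class computed alike show -0.4 kcal/mol in the median for that change, eight of ten between -1.0 kcal/mol and +0.2 kcal/mol: this step lies inside that span. The class's median move, -0.4 kcal/mol, is small: what counts on a next step of this class computed alike is the allowance: the barrier at M06-2X/def2-TZVP with the median added came within 0.6 kcal/mol of the barrier at ωB97M-V/def2-TZVP in eight of ten or more of these steps. On this step itself 27.0 kcal/mol with the median added gives 26.6 kcal/mol, 0.4 kcal/mol from the 27.0 kcal/mol at ωB97M-V/def2-TZVP: within that allowance.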